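Problem: for the loss of carbon dioxide from the carbamate in `C[CH2:7][O:4][C:5](=O)[N:9](N)N>>C[CH2:7][N:9](N)N.O=[C:5]=[O:4]`, how high is the barrier above the reactant, and what is the reaction energy? Give both in the following convention. The energies are electronic energies at B3LYP-D3/TZVP in the gas phase, each side as the set optimised it, each molecule on its own: the energies and the saddle point come from the RGD1 data set, which assigned the saddle point to this reaction with a trained classifier and reports no path followed from it at a DFT level. Ours are the bond orders (Wiberg, IAO basis) and the IAO charges, at B3LYP-D3(BJ)/def2-SVP on the set's geometries.

Solution. Read the structures as drawn. In the reactant `C[CH2:7][O:4][C:5](=O)[N:9](N)N` the ethyl carbon C7 is bonded to O4, O4 to the carbonyl carbon C5, and C5 to N9, which bears two amino groups. In the products, `C[CH2:7][N:9](N)N` has C7 bonded directly to N9, and `O=[C:5]=[O:4]` keeps C5 and O4. So C7-N9 forms, while C7-O4 breaks and N9-C5 breaks. In the drawn structures C5-O4 rises to a double bond. The four reacting atoms C7, O4, C5 and N9 form a ring of four atoms at the transition state.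

What does that ring look like at the saddle point? The optimised structure has lengths of 2.30 Å for C7-N9 and 2.16 Å for C7-O4 and 1.53 Å for N9-C5 at the transition state.

How far has each of the three bonds come? In terms of bond order, C7-N9 has made 32% of its change in bond order, C7-O4 has made 63% of its change in bond order, and N9-C5 has made 30% of its change in bond order. For the two breaking bonds, the bond order of C7-O4 at the transition state, 0.33, is smaller than that of N9-C5, 0.80. What holds C7 at the saddle point? The analysis shows C7-N9 with a bond order of 0.32 at the transition state beside C7-O4 with a bond order of 0.33.

Where does the transition state stand between the two sides, and how evenly do the bonds change? Here on average the three forming and breaking bonds stand at 42% of their change in bond order, and this is a central transition state. The calculation assigns a synchronicity of 0.74 at the transition state.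

How high is the climb for such a four-membered arrangement? The computed result is a 57.4 kcal/mol barrier above the reactant.

What is the balance between the two sides? The calculation finds a -6.6 kcal/mol reaction energy. For the back reaction, the insertion of carbon dioxide, there is a reverse barrier above the separate products that comes to 64.0 kcal/mol.

In short: a barrier of 57.4 kcal/mol above the reactant at B3LYP-D3/TZVP; a reaction energy of -6.6 kcal/mol at B3LYP-D3/TZVP.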